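The reaction as drawn is `O=[c:3]1[o:9][n:8][c:7](-[c:1]2ccc(-c3cccc(Cl)c3)s2)[o:5]1>>O=[C:3]=[O:9].Clc1cccc(-c2cc[c:1]([N:8]=[C:7]=[O:5])s2)c1`. On the left stands a five-membered ring of C3, O9, N8, C7 and O5. C3 carries a carbonyl oxygen outside the ring and is bonded to both ring oxygens, O5 and O9. N8 is bonded to O9 and to C7. C7 bears the thiophene ring through C1, a thiophene carbon next to sulfur, and the carbon on the other side of that sulfur carries a chlorophenyl group. The step drawn here, read from left to right, is a loss of carbon dioxide from a dioxazolone to an isocyanate (the Lossen type). Reading the two sides against each other, C1-N8 forms, while C1-C7, N8-O9 and C3-O5 break. C7-O5 rises to a double bond, and O9-C3 rises to a double bond as well. C3 and O9 leave with the carbonyl oxygen as carbon dioxide, and N8, C7 and O5 remain on the thiophene as the isocyanate group.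

The saddle point and the minima on both sides were optimised at B3LYP-D3(BJ)/def2-SVP in the gas phase, and every other level here is a single point on those structures. How high is the barrier of this step, what is its reaction energy, and how far do these numbers differ from level to level? Unless something else is named, barriers are counted from the reactant at its lowest located minimum and given in electronic energy, in the gas phase, at B3LYP-D3(BJ)/def2-SVP. For this step the calculation gives a 40.5 kcal/mol barrier above the reactant at its lowest located minimum, in electronic energy at B3LYP-D3(BJ)/def2-SVP in the gas phase. The two sides stand apart by a -39.4 kcal/mol reaction energy between the separate, relaxed molecules of the two sides, in electronic energy at B3LYP-D3(BJ)/def2-SVP in the gas phase.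

A change of basis set comes next. The single point at B3LYP-D3(BJ)/6-31G(d) has a 39.4 kcal/mol barrier above the reactant at its lowest located minimum, in electronic energy at B3LYP-D3(BJ)/6-31G(d)//B3LYP-D3(BJ)/def2-SVP in the gas phase. Beside it stands a -33.9 kcal/mol reaction energy between the separate, relaxed molecules of the two sides, in electronic energy at B3LYP-D3(BJ)/6-31G(d)//B3LYP-D3(BJ)/def2-SVP in the gas phase. Set against B3LYP-D3(BJ)/def2-SVP, B3LYP-D3(BJ)/6-31G(d)//B3LYP-D3(BJ)/def2-SVP lowers the barrier, counted from the reactant at its lowest located minimum, by 1.1 kcal/mol; both barriers are in electronic energy in the gas phase. With that basis set kept, the dispersion term then comes off. This single point has a 39.8 kcal/mol barrier above the reactant at its lowest located minimum, in electronic energy at B3LYP/6-31G(d)//B3LYP-D3(BJ)/def2-SVP in the gas phase. Its counterpart for the two sides is a -37.4 kcal/mol reaction energy between the separate, relaxed molecules of the two sides, in electronic energy at B3LYP/6-31G(d)//B3LYP-D3(BJ)/def2-SVP in the gas phase. Set against B3LYP-D3(BJ)/def2-SVP, B3LYP/6-31G(d)//B3LYP-D3(BJ)/def2-SVP moves the barrier, counted from the reactant at its lowest located minimum, by 0.7 kcal/mol: the two values count as about the same; both barriers are in electronic energy in the gas phase.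

Two levels that share one basis set are next in line. The first of them yields a 45.4 kcal/mol barrier above the reactant at its lowest located minimum, in electronic energy at PBE0-D3(BJ)/def2-TZVP//B3LYP-D3(BJ)/def2-SVP in the gas phase, and the overall step has a -34.5 kcal/mol reaction energy between the separate, relaxed molecules of the two sides, in electronic energy at PBE0-D3(BJ)/def2-TZVP//B3LYP-D3(BJ)/def2-SVP in the gas phase. Set against B3LYP-D3(BJ)/def2-SVP, PBE0-D3(BJ)/def2-TZVP//B3LYP-D3(BJ)/def2-SVP raises the barrier, counted from the reactant at its lowest located minimum, by 4.9 kcal/mol; both barriers are in electronic energy in the gas phase. The second yields a 44.2 kcal/mol barrier above the reactant at its lowest located minimum, in electronic energy at ωB97M-V/def2-TZVP//B3LYP-D3(BJ)/def2-SVP in the gas phase, and the overall step has a -35.6 kcal/mol reaction energy between the separate, relaxed molecules of the two sides, in electronic energy at ωB97M-V/def2-TZVP//B3LYP-D3(BJ)/def2-SVP in the gas phase. Set against B3LYP-D3(BJ)/def2-SVP, ωB97M-V/def2-TZVP//B3LYP-D3(BJ)/def2-SVP raises the barrier, counted from the reactant at its lowest located minimum, by 3.7 kcal/mol; both barriers are in electronic energy in the gas phase.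

The remaining level returns to the basis set of the optimisation. It yields a 48.3 kcal/mol barrier above the reactant at its lowest located minimum, in electronic energy at ωB97X-D/def2-SVP//B3LYP-D3(BJ)/def2-SVP in the gas phase, and the overall step has a -38.2 kcal/mol reaction energy between the separate, relaxed molecules of the two sides, in electronic energy at ωB97X-D/def2-SVP//B3LYP-D3(BJ)/def2-SVP in the gas phase. Set against B3LYP-D3(BJ)/def2-SVP, ωB97X-D/def2-SVP//B3LYP-D3(BJ)/def2-SVP raises the barrier, counted from the reactant at its lowest located minimum, by 7.8 kcal/mol; both barriers are in electronic energy in the gas phase.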